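The ring of atoms in which the bonds change is the ring of the reacting atoms at the saddle point of this reaction: `N#Cc1cccc(C[N+:9]([B-:7](F)(F)[CH2:5][CH:3]=[CH2:1])=[CH2:4])c1>>N#Cc1cccc(C[N:9]([B:7](F)F)[CH2:4][CH2:1][CH:3]=[CH2:5])c1`. The step drawn here, read from left to right, is a transfer of the allyl group from boron to the imine carbon within the adduct of an allylborane with an imine, over a ring of six, giving an aminoborane. The reactant `[CH2:1]=[CH:3][CH2:5][B-:7](F)(F)[N+:9](=[CH2:4])Cc1cccc(C#N)c1` is one overall neutral molecule with two formal charges, a positive one on N9 and a negative one on B7, and a single bond joins these two atoms. B7 has four neighbours: N9, two fluorine atoms and the methylene carbon C5 of the allyl group. Within that group, C5 is bonded to the CH carbon C3, and C3 carries a double bond to the terminal methylene carbon C1. N9 bears a benzyl group with a cyano group at the meta position of its ring, and a double bond links N9 to the methylene carbon C4, the imine carbon. At the saddle point, the ring of six runs through C1, C3, C5, B7, N9 and C4, in a chair. C1-C4 forms, linking the terminal carbon of the allyl group to the imine carbon, and C5-B7 breaks. In the same step, C1-C3 drops to a single bond, C3-C5 rises to a double bond, and N9-C4 drops to a single bond. In the product `[CH2:5]=[CH:3][CH2:1][CH2:4][N:9](Cc1cccc(C#N)c1)[B:7](F)F`, neither N9 nor B7 carries a formal charge. N9 now bears a chain of four carbons, C4, C1, C3 and C5, with C5 as its terminal methylene, and B7 has three neighbours: N9 and the two fluorine atoms. In the steps of this class one molecule passes through the saddle point; either barrier is a height above the reactant at its lowest located minimum; energies, harmonic frequencies and geometries are from B3LYP-D3(BJ)/def2-SVP, the gas ideal, 1 atm, 298.15 K. From electronic to Gibbs free energy a barrier adds three changes: zero-point energy, thermal enthalpy, and entropy times minus the temperature. For this step the calculation gives 4.8 kcal/mol in electronic energy and 6.2 kcal/mol in free energy: its correction is +1.4 kcal/mol. +1.9 kcal/mol is the entropy term by itself: translation and nearly all rotation of the single molecule carry through to the saddle point unchanged. 192 of this class's steps give a median correction of +1.6 kcal/mol; their middle four fifths span +1.0 kcal/mol to +2.4 kcal/mol; the step told here lies inside that range. Add 1.6 kcal/mol to a further step's electronic barrier to estimate its barrier in free energy; of the class's counted steps at least four in five lay within the margin, 0.8 kcal/mol. Applied here the rule yields 6.4 kcal/mol, the calculation 6.2 kcal/mol; that leaves 0.2 kcal/mol, which is inside the margin.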